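Which bonds change in `Clc1cccc(C[S:7][O:9][CH2:3][C:5]#[CH:8])c1>>Clc1cccc(C[S@:7]([CH:8]=[C:5]=[CH2:3])=[O:9])c1`, and how high is the barrier of this step?

C8-S7 has to be made and C3-O9 has to be broken. As drawn, from left to right, this step is a [2,3]-sigmatropic rearrangement of a propargylic sulfenate to an allenyl sulfoxide.

Start with the reactant. A benzyl group carries a chlorine at the meta position of its aromatic ring, and its methylene carbon is bonded to S7. S7 has two single bonds, one to that benzylic carbon and one to O9. O9 is bonded by a single bond to C3, a methylene carbon. C3 is bonded to C5, and C5 is joined by a triple bond to C8, the alkyne end, which carries one hydrogen. Read along the molecule, the reacting atoms run S7, O9, C3, C5, C8 as an open chain, with the sulfur at one end and the terminal alkyne carbon at the other. The chlorine, the aromatic ring and the benzylic carbon take part in none of the bond changes.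

At the saddle point the reacting atoms form a ring of five atoms. C8-S7 forms and C3-O9 breaks. C5-C3 rises to a double bond and O9-S7 rises to a double bond, while C8-C5, the triple bond of the reactant, is a double bond in the product.

What is new in the product, `[CH2:3]=[C:5]=[CH:8][S@:7](=[O:9])Cc1cccc(Cl)c1`, is the allene unit on sulfur. C5 is its middle carbon, C3 is its methylene end, and C8 bears S7 and one hydrogen. S7 now bears the benzylic carbon, C8 and a doubly bonded O9, and it is drawn as a stereocentre.

Barriers from the reactant at its lowest located minimum, in electronic energy, in the gas phase, on geometries optimised at B3LYP-D3(BJ)/def2-SVP.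

-2.5 kcal/mol: by so much this step's barrier moves from B3LYP/def2-SVP, 24.3 kcal/mol, to B3LYP-D3(BJ)/def2-SVP, 21.8 kcal/mol.

Eight of ten of the 42 steps of its class computed alike show a move between -4.0 kcal/mol and -0.5 kcal/mol, with a median of -2.3 kcal/mol: this step lies inside that span.

A next step of this class computed alike: its barrier at B3LYP/def2-SVP plus the class's median, give or take 1.8 kcal/mol, is what to expect at B3LYP-D3(BJ)/def2-SVP: it held in eight of ten or more of these steps.

On this step itself 24.3 kcal/mol with the median added gives 22.0 kcal/mol, 0.2 kcal/mol from the 21.8 kcal/mol at B3LYP-D3(BJ)/def2-SVP: within that allowance; with nothing added the two barriers lie 2.5 kcal/mol apart; this step is one of the 42 steps counted.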